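Which bonds must be made and broken, atom by atom, in `COC[CH:3]=[CH2:6].Fc1c(F)c(F)c([C:4](=[O:8])[O:9][OH:2])c(F)c1F>>COC[C@H:3]1[CH2:6][O:2]1.Fc1c(F)c(F)c([C:4]([OH:8])=[O:9])c(F)c1F`, and what barrier does the step have? As drawn, from left to right, this step is an epoxidation of an alkene by a peracid (the Prilezhaev reaction).

Three bonds are made: C6-O2, C3-O2 and H2-O8. Two are broken: O2-H2 and O2-O9. Three further bonds change their order as drawn: C6-C3 drops to a single bond, C4-O8 drops to a single bond, and O9-C4 rises to a double bond.

The alkene `[CH2:6]=[CH:3]COC` has its double bond C6-C3 at the end of the chain. C6 is a methylene end that bears two hydrogens. C3 bears one hydrogen and a methylene group, and that methylene carbon is joined to an ether oxygen with a methyl group on it. The one substituent on the double bond is therefore this methoxymethyl group, on C3.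

The peracid `[O:8]=[C:4]([O:9][OH:2])c1c(F)c(F)c(F)c(F)c1F` holds its reacting atoms in a chain: O8 is doubly bonded to C4, C4 is singly bonded to O9, O9 is joined to O2, and O2 bears H2. C4 is attached to one carbon of a benzene ring, and the other five ring carbons each bear a fluorine atom. O2 passes to the alkene, and H2 passes from O2 to O8.

New in `COC[C@H:3]1[CH2:6][O:2]1` is a three-membered ring of C3, C6 and O2, with C3 drawn as a stereocentre that bears the methoxymethyl group and one hydrogen. New in `[O:9]=[C:4]([OH:8])c1c(F)c(F)c(F)c(F)c1F` is the carboxylic acid group on the fluorinated ring, with the former H2 on O8 and O9 as its carbonyl oxygen.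

On geometries from B3LYP-D3(BJ)/def2-SVP throughout: electronic energies in the gas phase, with barriers from the separated molecules. This step's barrier reads 9.0 kcal/mol at B3LYP-D3(BJ)/def2-SVP and 10.9 kcal/mol at B3LYP-D3(BJ)/def2-TZVP, a move by +1.9 kcal/mol. Of its class 149 steps are computed alike: for them that move has a median of +1.9 kcal/mol, and eight of ten lie between +0.8 kcal/mol and +3.1 kcal/mol: this step lies inside that span. In eight of ten or more of these steps the class's median, added to the barrier at B3LYP-D3(BJ)/def2-SVP, gave the barrier at B3LYP-D3(BJ)/def2-TZVP to within 1.2 kcal/mol: on a next step of the class computed alike allow for that much. On this step itself 9.0 kcal/mol with the median added gives 10.9 kcal/mol, 0.0 kcal/mol from the 10.9 kcal/mol at B3LYP-D3(BJ)/def2-TZVP: within that allowance.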